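Start with what the forecaster had in hand, and what it lacked. It had the two drawings, the list of bonds that change, and the method to be used. It had no energy, no distance and no bond order from the calculation. You are in the same position for the next few minutes, so look at the drawings yourself.

The reactant is `CN[C:9]12N[N:4]1[CH:6]=[CH:8]2`. C9 carries the methylamino group and belongs to two small rings. One is a three-membered ring made of C9, N4 and the nitrogen that bears a hydrogen. The other is a four-membered ring made of C9, N4, C6 and C8. Which bond do the two rings share? C9-N4, and this bond breaks. The product is `CN[c:9]1[nH][n:4][cH:6][cH:8]1`, a five-membered ring in which C9 and N4 are joined only through their neighbours.

How did the forecaster go on from there? The forecaster reasoned that cleaving the shared bond would open both small rings at once. It reasoned that the five-membered ring would gain stabilisation by delocalisation in the same event. The product should therefore lie very much below the reactant, and the forecaster concluded that the transition state would be early. On the distance, the forecaster expected that C9-N4 would need only some lengthening before the electrons could begin to spread over the new ring. On the climb, the forecaster argued that the lone pair of the methylamino group could support C9 as the bond loosens, and that N4 could carry a developing lone pair. The forecaster expected a low barrier.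

Now to the calculation, beginning with geometry. Where does the bond start? The optimised path has a C9-N4 distance of 1.49 Å at the reactant end of the path. At the saddle point you find a C9-N4 distance of 1.80 Å at the transition state. On this length, the forecast of 1.92 Å for C9-N4 was 0.12 Å too long, which counts as a hit.

Next you want an energy, and a convention comes with it: unless something else is named, an energy here is an electronic energy at M06-2X/def2-TZVP on geometries from B3LYP-D3(BJ)/def2-SVP in the gas phase, and a barrier is counted from the minimum at the reactant end of the path. How high is the climb? The computed path shows a 10.6 kcal/mol barrier in electronic energy above the minimum at the reactant end of the path at M06-2X/def2-TZVP//B3LYP-D3(BJ)/def2-SVP in the gas phase. The blind forecast of 14.0 kcal/mol for the barrier in electronic energy above the minimum at the reactant end of the path at M06-2X/def2-TZVP//B3LYP-D3(BJ)/def2-SVP in the gas phase was 3.4 kcal/mol too high. Beyond the saddle point the calculation arrives at a reaction energy of -79.7 kcal/mol in electronic energy between the minima at the two ends of the path at M06-2X/def2-TZVP//B3LYP-D3(BJ)/def2-SVP in the gas phase.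

What remains is the place of the saddle point along the way. One definition is needed: by bond order is meant the Wiberg bond order in the IAO basis, by charge the IAO charge, at B3LYP-D3(BJ)/def2-SVP. The breaking bond appears as C9-N4 with a bond order of 0.49 at the transition state, and C9-N4 stands at 51% of its change in bond order. The other bonds of the four-membered ring come out as C9-C8 with a bond order of 0.96, C6-C8 with a bond order of 1.75 and C6-N4 with a bond order of 1.13. As to where that puts the saddle point, the blind forecast that the transition state would be early does not hold: this is a central transition state.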